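Take the methoxy case as drawn: `CO/[CH:2]=[CH:3]\[CH:4]=[CH2:7].FC[CH:5]=[O:8]>>CO[C@H:2]1[CH:3]=[CH:4][CH2:7][C@@H:5](CF)[O:8]1`. The diene `[CH2:7]=[CH:4]/[CH:3]=[CH:2]\OC` carries an oxygen on its terminal carbon C2, and that oxygen bears a methyl group. The other terminus, C7, is a bare methylene end. The aldehyde `[O:8]=[CH:5]CF` has a fluoromethyl group on its carbonyl carbon C5. Two bonds form, C7-C5 and C2-O8, so a ring of six atoms closes. C5-O8, C2-C3 and C4-C7 drop to single bonds, and C4-C3 rises to a double bond.

What is changed? In the second member, the diene `[CH2:7]=[CH:4]/[CH:3]=[CH:2]\OC(C)=O`, the oxygen on C2 carries an ester carbonyl in place of the methyl group. The aldehyde stays the same. The varied group, methoxy or acetoxy, stands on C2, an atom that gains a bond in the reaction.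

What should that do to the barrier? From the structures one would expect the aldehyde to be the electron-poor partner. The forecaster reasoned that the barrier should depend on how well the oxygen group feeds electron density into the diene. The methoxy oxygen should be free to donate its lone pair. The forecaster argued that the ester carbonyl would pull the lone pair of the acetoxy oxygen toward itself and leave less for the diene. On this reasoning the methoxy member should have the lower barrier, by the amount one would expect from swapping a good donor for a weak one.

Unless something else is named, barriers are counted from the separated molecules and given in electronic energy, in the gas phase, at ωB97M-V/def2-TZVP//B3LYP-D3(BJ)/def2-SVP. The members are compared by their exo transition states, and the endo ones are left out. The blind forecast that the methoxy member would have the lower barrier holds: the barrier in electronic energy above the separated molecules at ωB97M-V/def2-TZVP//B3LYP-D3(BJ)/def2-SVP in the gas phase for the methoxy member, 19.1 kcal/mol, is lower than that for the acetoxy member, 24.2 kcal/mol. On the size of the gap, the blind forecast of 2.5 kcal/mol for the gap by which the methoxy member would lie below the other, both barriers taken in electronic energy above the separated molecules at ωB97M-V/def2-TZVP//B3LYP-D3(BJ)/def2-SVP in the gas phase, came out 2.6 kcal/mol too small. Member against member, the barrier in electronic energy above the separated molecules at ωB97M-V/def2-TZVP//B3LYP-D3(BJ)/def2-SVP in the gas phase of the acetoxy member lies 5.1 kcal/mol above that of the methoxy member.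

What do the two transition states show? Charges are IAO charges and bond orders are Wiberg bond orders in the IAO basis, at B3LYP-D3(BJ)/def2-SVP. The transition state is early in both members.

The varied group stands on C2. O8 is the atom that closes onto it. The charge on O8 at the transition state of the methoxy member, -0.51 e, is more negative than that at the transition state of the acetoxy member, -0.47 e.

How do the two forming bonds stand against each other? At the transition state of the methoxy member, C7-C5 is further along than C2-O8. For the evenness of the two bonds, the synchronicity at the transition state of the methoxy member, 0.72, is smaller than that at the transition state of the acetoxy member, 0.80. The two members are about the same in the mean share of their change in bond order that the two forming bonds have made, the charge on C7, the charge on C2 and the charge on C5, all at the transition state.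

Where does the step end? The reaction energy in electronic energy between the separate, relaxed molecules of the two sides at ωB97M-V/def2-TZVP//B3LYP-D3(BJ)/def2-SVP in the gas phase for the methoxy member, -34.7 kcal/mol, and that for the acetoxy member, -33.8 kcal/mol, are about the same.

How far does the effect hang on the level? The barrier in electronic energy above the separated molecules at B3LYP-D3(BJ)/def2-SVP in the gas phase for the methoxy member, 12.8 kcal/mol, is lower than that for the acetoxy member, 18.0 kcal/mol.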